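`C1OC[CH:1]1[OH:6]>>[H][H].C1OC[C:1]1=[O:6]`

Of the bonds that form or break in this drawing, has the bond between the oxygen and the hydrogen of the hydroxyl group come furthest at the transition state?

The reactant `C1OC[CH:1]1[OH:6]` is a ring of four atoms, three carbons and one oxygen, with a hydroxyl group on the carbon opposite the ring oxygen. The products are `[H][H]` and the ketone `C1OC[C:1]1=[O:6]`. H6-H1 forms, while C1-H1 breaks and O6-H6 breaks.

The hydrogen molecule and the ketone are still neighbours where the path stops: the product end of the path is one complex in which the product molecules lie side by side.

Bond by bond, the Wiberg order (IAO basis, at B3LYP-D3(BJ)/def2-SVP) at the reactant end of the path, then at the transition state, then at the product end: H6-H1 0.00, 0.27, 1.00; C1-H1 0.94, 0.38, 0.00; O6-H6 0.87, 0.19, 0.00; O6-C1 1.00, 1.21, 1.94.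

O6-H6 is the bond inside the hydroxyl group, and H6-H1 joins the hydroxyl hydrogen to the hydrogen on the neighbouring ring carbon; among the bonds that form or break the one furthest along at the transition state is O6-H6, which breaks, at 78% of its change in bond order; the one least far along is H6-H1, which forms, at 27%.

A synchronicity of 1 would mean that the bonds that form or break (H6-H1, C1-H1 and O6-H6) have all gone through the same share of their change in bond order at the transition state; it is 0.74, and the bonds that only change their order are not counted in it.

In e, and once more in the order reactant end of the path, transition state, product end, the named atoms bear these IAO charges, at B3LYP-D3(BJ)/def2-SVP: H1 0.11, -0.06, -0.01; C1 0.08, 0.29, 0.38; O6 -0.52, -0.60, -0.35; H6 0.35, 0.36, 0.01.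

H1 is the hydrogen that the drawing places on the carbon bearing the hydroxyl group; among the named atoms H1 has become more negative by 0.17 e on the way to the transition state, more than any other.

C1 is that ring carbon itself, flanked by the two methylene groups of the ring and bonded to O6; among the named atoms C1 has become more positive by 0.21 e on the way to the transition state, more than any other.

Reactant end of the path, transition state, product end: in that order, the sum of the Wiberg orders of the changing bonds that end at one atom: H1 (H6-H1 and C1-H1): 0.94, 0.65, 1.00, the transition state's the lowest of the three; C1 (C1-H1 and O6-C1): 1.94, 1.59, 1.94, the transition state's the lowest of the three.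

For the passage through the ring of four reacting atoms, H6, H1, C1 and O6, the calculation gives an 89.3 kcal/mol barrier in electronic energy above the minimum at the reactant end of the path at ωB97M-V/def2-TZVP//B3LYP-D3(BJ)/def2-SVP in the gas phase.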